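One drawing to start from: `CC(=O)C[S:6]C.COC(=O)[CH2:3][Br:5]>>COC(=O)[CH2:3][S@@+:6](C)CC(C)=O.[Br-:5]`. The forecaster thought of the sulfur attacking the carbon that bears the bromine, with bromide leaving. As drawn, from left to right, this step is a bimolecular alkylation of a sulfide by an alkyl halide to a sulfonium salt. Partner A is `C[S:6]CC(C)=O`, which bears S6, and partner B is `COC(=O)[CH2:3][Br:5]`, which bears C3 and Br5.

I read the drawing for myself and commit to it. S6 carries a methyl group and a methylene group that leads on to a ketone. C3 carries the bromine and the ester group. S6-C3 forms. C3-Br5 breaks. Those two bonds are all I have to watch.

Back to the reasoning from the structures. The sulfur was thought to be a soft, moderately strong nucleophile. The forecaster reasoned that the ester group next door would activate the carbon. Bromide should be a good leaving group. The ketone should pull slightly on the sulfur by induction and should leave the approach open. The forecaster reasoned that a polar medium would help a step that separates charge. From these points it inferred one figure for the barrier from the separated molecules.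

The geometry came next in that reasoning. The forecaster pictured a roughly synchronous transition state. The carbon-bromine bond should be stretched past its normal length. The forming sulfur-carbon bond should still be longer than its final length. The product should be charge-separated and only modestly stabilized relative to the reactants. The forecaster concluded that the transition state would be central.

Now the calculation, and I take the breaking bond to begin with. The path opens with C3-Br5 measuring 1.98 Å at the reactant end of the path. The optimised saddle structure then has C3-Br5 measuring 2.53 Å at the transition state, and the forecast of 2.45 Å for C3-Br5 is 0.08 Å shorter than the calculated value and counts as a hit.

On to the bond that forms. The same structure has S6-C3 measuring 2.40 Å, and the forecast of 2.40 Å for S6-C3 is exactly the calculated value and counts as a hit. Then comes S6-C3 measuring 1.83 Å at the product end of the path.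

Lengths are one measure, and I want a second one for these two bonds. By bond order is meant the Wiberg bond order in the IAO basis, by charge the IAO charge, at B3LYP-D3(BJ)/ma-def2-SVP (with p functions on hydrogen). The calculation assigns an S6-C3 bond order of 0.42 at the transition state and a C3-Br5 bond order of 0.41. How far has each bond come? S6-C3 has covered 44% of the way to its product bond order. C3-Br5 has covered 57% of the way to its product bond order. On average the two forming and breaking bonds stand at 51% of their change in bond order. The blind forecast that the transition state would be central holds: this is a central transition state. I also note the overall shape of the route: the path has a single stage.

Now I turn to the cost, and I take it one item at a time. Unless something else is named, an energy here is an electronic energy at ωB97M-V/def2-TZVP on geometries from B3LYP-D3(BJ)/ma-def2-SVP (with p functions on hydrogen) in a conductor-like polarizable continuum model of acetonitrile, and a barrier is counted from the separated molecules; the geometries were optimised in that medium too.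

Which orbitals face each other across the two molecules? I look at the sulfide, then at the bromo ester. Partner A offers the HOMO of partner A at -6.5 eV at B3LYP-D3(BJ)/ma-def2-SVP (with p functions on hydrogen). Partner B offers the LUMO of partner B at -1.7 eV at B3LYP-D3(BJ)/ma-def2-SVP (with p functions on hydrogen). The two possible pairings can be set side by side: the gap from the HOMO of partner A to the LUMO of partner B at B3LYP-D3(BJ)/ma-def2-SVP (with p functions on hydrogen), 4.8 eV, is smaller than the gap from the HOMO of partner B to the LUMO of partner A at B3LYP-D3(BJ)/ma-def2-SVP (with p functions on hydrogen), 6.7 eV.

Then the price of bending the molecules into shape. The electronic distortion energy of partner A at B3LYP-D3(BJ)/ma-def2-SVP (with p functions on hydrogen) in a conductor-like polarizable continuum model of acetonitrile, 0.4 kcal/mol, is smaller than that of partner B, 26.2 kcal/mol. I commit to that entry and bring in the contact between the bent partners. The 0.4 kcal/mol of electronic energy to distort partner A, the 26.2 kcal/mol of electronic energy to distort partner B and the electronic interaction energy of -17.1 kcal/mol between them add up to the barrier of 9.5 kcal/mol in electronic energy above the separated molecules at B3LYP-D3(BJ)/ma-def2-SVP (with p functions on hydrogen) in a conductor-like polarizable continuum model of acetonitrile.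

Where does the step end up? Between the two sides the calculation places a -3.2 kcal/mol reaction energy in electronic energy between the separate, relaxed molecules of the two sides at ωB97M-V/def2-TZVP//B3LYP-D3(BJ)/ma-def2-SVP (with p functions on hydrogen) in a conductor-like polarizable continuum model of acetonitrile.

One item remains, the climb itself. The computed answer is a barrier of 17.5 kcal/mol in electronic energy above the separated molecules at ωB97M-V/def2-TZVP//B3LYP-D3(BJ)/ma-def2-SVP (with p functions on hydrogen) in a conductor-like polarizable continuum model of acetonitrile. The blind forecast of 22.0 kcal/mol for the barrier in electronic energy above the separated molecules at ωB97M-V/def2-TZVP//B3LYP-D3(BJ)/ma-def2-SVP (with p functions on hydrogen) in a conductor-like polarizable continuum model of acetonitrile lies 4.5 kcal/mol over the calculated value.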